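`[Cl:2][C:1][Cl:8].[CH:4]#[CH:3]>>[Cl:2][C:1]1([Cl:8])[CH:4]=[CH:3]1`

`[Cl:2][C:1][Cl:8].CC(C)[C:3]#[CH:4]>>CC(C)[C:3]1=[CH:4][C:1]1([Cl:2])[Cl:8]`

Taken from left to right as drawn, each of the two reactions is an addition of a singlet carbene to an alkyne (a cyclopropene forms).

Common to the hydrogen member and the isopropyl member is the carbene on the left-hand side: C1, bearing Cl2 and Cl8. Its partner there is an alkyne with a triple bond between C4 and C3. On the right-hand side of each reaction stands a single molecule, a three-membered ring of C1, C3 and C4, with both chlorine atoms on C1. That side has two new bonds, C1-C3 and C1-C4, and C4-C3 is drawn there as a double bond. As drawn, no bond between labelled atoms is gone. The one group that is changed sits on C3: the hydrogen member has a hydrogen atom there, and the isopropyl member has an isopropyl group. On both sides of the reaction, this group stands directly on C3, an atom whose bonds change.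

Neither kind of energy has structures of its own: structures and harmonic frequencies are those of B3LYP-D3(BJ)/def2-SVP; the four reaction energies are computed at B3LYP-D3(BJ)/def2-SVP for the gas phase; which member has the lower, that is the more negative, reaction energy is said only for differences above 1.0 kcal/mol; a reaction energy is, for both members, the difference between the separate, relaxed molecules of the two sides, left-hand side subtracted from right-hand side; the conditions behind a free energy are an ideal gas at 1 atm for each molecule, and 298.15 K; two molecules end as one in both reactions: translation and rotation are given up for vibration, a loss of entropy that the free energy counts and the electronic energy does not.

Taken in electronic energy, the reaction energy is -69.8 kcal/mol in the hydrogen member's case and -73.5 kcal/mol in the isopropyl member's; the two differ by 3.7 kcal/mol, with the isopropyl member the lower.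

The hydrogen member's reaction energy in free energy amounts to -55.5 kcal/mol, the isopropyl member's to -58.0 kcal/mol, so that the isopropyl member lies 2.5 kcal/mol lower.

The difference, the isopropyl member's reaction energy less the hydrogen member's, is itself a reaction energy: that of a formal exchange, the isopropyl member's reaction run forwards and the hydrogen member's run backwards.

On going from electronic energy to free energy the reaction energy of the hydrogen member shifts by +14.3 kcal/mol, the one of the isopropyl member by +15.5 kcal/mol; the difference between the two changes by 1.2 kcal/mol, from -3.7 kcal/mol to -2.5 kcal/mol.

From 147 reactions of this class 249 pairs were formed and counted: a pair's difference changes by a median of 0.4 kcal/mol, against 15.8 kcal/mol for a reaction energy alone, both as sizes; in eight pairs out of ten the change is 0.8 kcal/mol or less; of 101 pairs with a lower member in electronic energy, that member is still the lower in free energy in 63, the other one in none, and the call is too close in 38; the pairs counted for the class include this pair.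

In the case of one more pair from this class, the difference in electronic energy is kept as the estimate in free energy, with 0.8 kcal/mol either way covering eight cases out of ten; the lower member stays the lower in 63 of 101 pairs that can be ranked; for a single reaction energy the median shift is 15.8 kcal/mol: at least twice a difference's 0.4 kcal/mol; the 0.8 kcal/mol reflects how the differences scatter, not how accurate the harmonic treatment is.

The rule, applied to this pair, misses by 1.2 kcal/mol, outside the 0.8 kcal/mol allowed; the ranking is the same both times: the isopropyl member lies lower in electronic energy and in free energy.

How often such an estimate holds was counted on some computed cases of the class; for further cases it may hold less often.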